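`[CH3:3][OH:7].COC[C:2](C(C)C)=[O:6]`

On the carbonyl carbon C2 of the ketone `COCC(=O)C(C)C` sit an isopropyl group and a methoxymethyl group, and the partner `CO` is methanol, as the reaction `[CH3:3][OH:7].COC[C:2](C(C)C)=[O:6]>>[CH2:3]=[O:7].COC[C@@H:2](C(C)C)[OH:6]` draws them. The step drawn here, read from left to right, is an uncatalysed transfer of two hydrogens from an alcohol to a carbonyl group. C2 holds a double bond to O6 and single bonds to the methine carbon of the isopropyl group and to the methylene carbon of the methoxymethyl group. The ether oxygen of that group is joined to C2 through the methylene carbon, and none of its bonds changes. O6 carries no hydrogen in the ketone. In methanol, C3 bears three hydrogens, one of which is H3, as well as the oxygen O7, and O7 bears H7. The two hydrogens that move start on different atoms of methanol: H3 on carbon, H7 on oxygen. They also end on different atoms of the carbonyl group: the former H3 on C2 and the former H7 on O6. Four bonds to hydrogen change. The H3-C3 bond breaks and the H3-C2 bond forms; the O7-H7 bond breaks and the H7-O6 bond forms. Both carbon-oxygen pairs stay joined: C3-O7 rises to a double bond, and C2-O6 drops to a single bond. No carbon-carbon bond changes. Methanol becomes formaldehyde `[CH2:3]=[O:7]`, in which C3 keeps its two other hydrogens. The ketone becomes the secondary alcohol `COC[C@H:2]([OH:6])C(C)C`: C2 now bears the former H3 and the hydroxyl oxygen O6, which carries the former H7, beside its two carbon groups, and with four different substituents it is a stereocentre, drawn as one enantiomer. Geometries from B3LYP-D3(BJ)/def2-SVP; on them electronic energies in the gas phase, barriers from the separated molecules. The barrier of this step: 21.5 kcal/mol at B3LYP-D3(BJ)/def2-SVP; 30.2 kcal/mol at ωB97M-V/def2-TZVP; the move, +8.7 kcal/mol. For that change the class's median is +9.1 kcal/mol over 75 steps computed alike; eight of ten lie between +8.6 kcal/mol and +9.8 kcal/mol; this step lies inside that span. The barrier at B3LYP-D3(BJ)/def2-SVP with the class's median added came within 0.7 kcal/mol of the barrier at ωB97M-V/def2-TZVP in eight of ten or more of these steps: allow for as much on a next step of the class. For this step too the sum came within the allowance: 30.6 kcal/mol, 0.4 kcal/mol from its barrier at ωB97M-V/def2-TZVP; without the median added the miss is 8.7 kcal/mol; this step is one of the 75 steps counted.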